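Two bonds have to be made in `c1csc([C:6]#[N+:1][O-:8])c1.N#CC[CH:2]=[CH2:9]>>N#CC[C@H:2]1[O:8][N:1]=[C:6](c2cccs2)[CH2:9]1`: C6-C9 and O8-C2. C6-N1 drops to a double bond and C9-C2 drops to a single bond. The product carries a new five-membered ring with one oxygen and one nitrogen in it. The step drawn here, read from left to right, is a 1,3-dipolar cycloaddition of a nitrile oxide to an alkene. Partner A is `[O-:8][N+:1]#[C:6]c1cccs1`, which bears N1, C6 and O8, and partner B is `[CH2:9]=[CH:2]CC#N`, which bears C2 and C9.

Now look at what hangs on the reacting atoms. C6 carries the thiophene ring, C2 carries the cyanomethyl group, and C9 is a bare methylene end. Looking at that drawing, I have four practical questions. How close do the reacting ends get at the top of the path? How far have the bonds changed there? What does it cost to bend each partner into shape? And how high is the climb?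

Start with the geometry. The optimised saddle point has 2.19 Å for C6-C9 and 2.32 Å for O8-C2 at the transition state. In the finished ring the same pair ends at a C6-C9 distance of 1.51 Å at the product end of the path and an O8-C2 distance of 1.45 Å.

To judge progress, take these definitions: the bond orders are of Wiberg's kind, in the IAO basis and the charges are IAO charges, at B3LYP-D3(BJ)/def2-SVP. The bond order of O8-C2 at the transition state, 0.22, is smaller than that of C6-C9, 0.30. On average the two forming bonds stand at 27% of their change in bond order at the transition state, and the saddle point is early. And what about the bonds already present in the partners? The same structure has a C6-N1 bond order of 2.03 at the transition state, a C9-C2 bond order of 1.65 and an O8-N1 bond order of 1.40. Along the path the bonds change in one stage.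

Next comes the climb. For the energies, the level is ωB97M-V/def2-TZVP//B3LYP-D3(BJ)/def2-SVP in the gas phase, the energies are given in free energy (low modes after Grimme, 1 atm) and a barrier is counted from the complex of the two partners, unless something else is named. The calculation arrives at an 18.7 kcal/mol barrier in free energy (low modes after Grimme, 1 atm) above the complex of the two partners at ωB97M-V/def2-TZVP//B3LYP-D3(BJ)/def2-SVP in the gas phase.

Who pays for the bending? The electronic distortion energy of partner A at B3LYP-D3(BJ)/def2-SVP in the gas phase, 18.9 kcal/mol, is larger than that of partner B, 4.3 kcal/mol. The 18.9 kcal/mol of electronic energy to distort partner A, the 4.3 kcal/mol of electronic energy to distort partner B and the electronic interaction energy of -16.0 kcal/mol between them add up to the barrier of 7.2 kcal/mol in electronic energy above the separated molecules at B3LYP-D3(BJ)/def2-SVP in the gas phase.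

Where does the step end once the ring has closed? The path finishes with a -40.2 kcal/mol reaction energy in free energy (low modes after Grimme, 1 atm) between the minima at the two ends of the path at ωB97M-V/def2-TZVP//B3LYP-D3(BJ)/def2-SVP in the gas phase.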